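Question: for `C[C:4](=[CH2:1])[O:5][CH2:9][C:3]#[C:7]c1cccc(Cl)c1>>C[C:4]([CH2:1][C:7](c1cccc(Cl)c1)=[C:3]=[CH2:9])=[O:5]`, how high is the barrier at each level of theory available, and how far does each level stand from the level of the geometry?

The C1-C7 bond has to form and the O5-C9 bond has to break. C1 is the methylene end of the carbon-carbon double bond on the left, and C7 is the alkyne carbon that carries the chlorophenyl ring. O5 joins C4 to the methylene carbon C9, and C9 stands on the other alkyne carbon, C3. The drawing asks for other changes as well. C4-O5 rises to a double bond, the ketone of the product, while C1-C4 drops to a single bond. C9-C3 rises to a double bond, and C3-C7, triple on the left, is double on the right, so C7, C3 and C9 make up an allene. The step drawn here, read from left to right, is a propargyl Claisen-type [3,3]-sigmatropic rearrangement to an allene.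

At the saddle point the reacting atoms C1, C4, O5, C9, C3 and C7 form a ring of six atoms. The saddle point and the minima on both sides were optimised at B3LYP-D3(BJ)/def2-SVP, and every other level here is a single point on those geometries. Some questions stay open. How high is the barrier at the geometry's own level? What do the other levels give for this saddle point? What energy separates the two ends of the step at each level? And by how much, and in which direction, does each single point differ from the geometry's own level?

What follows is electronic energy at B3LYP-D3(BJ)/def2-SVP in the gas phase, with each barrier counted from the reactant at its lowest located minimum, wherever nothing else is named. The reference value for this saddle point is a barrier of 28.3 kcal/mol in electronic energy above the reactant at its lowest located minimum at B3LYP-D3(BJ)/def2-SVP in the gas phase. Among the single points, the first to take is a barrier of 33.2 kcal/mol in electronic energy above the reactant at its lowest located minimum at M06-2X/6-31G(d)//B3LYP-D3(BJ)/def2-SVP in the gas phase. Next comes a barrier of 32.9 kcal/mol in electronic energy above the reactant at its lowest located minimum at ωB97M-V/def2-TZVP//B3LYP-D3(BJ)/def2-SVP in the gas phase. The last of the barriers is a barrier of 32.1 kcal/mol in electronic energy above the reactant at its lowest located minimum at ωB97X-D/6-311+G(d,p)//B3LYP-D3(BJ)/def2-SVP in the gas phase.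

Now the two ends of the step, the reactant with its alkyne and the product with its ketone and allene. The geometry's own level opens with a -24.9 kcal/mol reaction energy in electronic energy between the reactant and the product, each at its lowest located minimum at B3LYP-D3(BJ)/def2-SVP in the gas phase. Beside it stands a -22.6 kcal/mol reaction energy in electronic energy between the reactant and the product, each at its lowest located minimum at M06-2X/6-31G(d)//B3LYP-D3(BJ)/def2-SVP in the gas phase. Then comes a -23.8 kcal/mol reaction energy in electronic energy between the reactant and the product, each at its lowest located minimum at ωB97M-V/def2-TZVP//B3LYP-D3(BJ)/def2-SVP in the gas phase. The last entry is a -26.1 kcal/mol reaction energy in electronic energy between the reactant and the product, each at its lowest located minimum at ωB97X-D/6-311+G(d,p)//B3LYP-D3(BJ)/def2-SVP in the gas phase.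

Back at the saddle point, each single point now goes beside the geometry's own level, in the same order as before. With B3LYP-D3(BJ)/def2-SVP as the reference, M06-2X/6-31G(d)//B3LYP-D3(BJ)/def2-SVP gives a barrier, counted from the reactant at its lowest located minimum, that is 4.9 kcal/mol higher, in electronic energy in the gas phase. For the next single point, with B3LYP-D3(BJ)/def2-SVP as the reference, ωB97M-V/def2-TZVP//B3LYP-D3(BJ)/def2-SVP gives a barrier, counted from the reactant at its lowest located minimum, that is 4.6 kcal/mol higher, in electronic energy in the gas phase. And for the last, with B3LYP-D3(BJ)/def2-SVP as the reference, ωB97X-D/6-311+G(d,p)//B3LYP-D3(BJ)/def2-SVP gives a barrier, counted from the reactant at its lowest located minimum, that is 3.8 kcal/mol higher, in electronic energy in the gas phase.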